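`CC[N+:5](=[CH2:2])[O-:7].FC(F)(F)[C:1]#[N:6]`

Two new bonds to make, C2-N6 and O7-C1, and nothing to break outright between any pair of atoms, in `CC[N+:5](=[CH2:2])[O-:7].FC(F)(F)[C:1]#[N:6]>>CC[N:5]1[CH2:2][N:6]=[C:1](C(F)(F)F)[O:7]1`. As drawn, from left to right, this step is a 1,3-dipolar cycloaddition of a nitrone to a nitrile.

The left side holds two molecules. The nitrone is a chain of three atoms, C2, N5 and O7. C2 is a methylene end, double-bonded to N5. N5 carries an ethyl group and the formal positive charge. O7 is singly bonded to N5 and carries the formal negative charge. The nitrile is trifluoroacetonitrile: C1 bears the trifluoromethyl group and is triple-bonded to N6, a terminal nitrogen with no substituent. The new C2-N6 bond joins the methylene end of the nitrone to the nitrile nitrogen, and the new O7-C1 bond joins its oxygen end to the nitrile carbon. C2-N5 drops to a single bond. N6-C1 drops to a double bond. The right side is one molecule with no formal charges, a five-membered ring of O7, N5, C2, N6 and C1. In this ring, C2 is a methylene between two nitrogens, and C1 stands between O7 and N6 and bears the trifluoromethyl group.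

The two levels differ in how the energy is computed, not in the structures: the geometries are those of B3LYP-D3(BJ)/def2-SVP; all energies are electronic energies in the gas phase; each reaction energy is taken between the separate, relaxed molecules of the two sides. At M06-2X/def2-TZVP this step's reaction energy is -33.4 kcal/mol; at ωB97M-V/def2-TZVP it is -33.9 kcal/mol: a shift of -0.5 kcal/mol. For this class (67 counted steps), the same change of level shifts the reaction energy by -1.9 kcal/mol in the median, by -2.5 kcal/mol to -1.3 kcal/mol in eight of ten; this step is among those counted and lies over that span. For a further step in this class, the estimate of the reaction energy at ωB97M-V/def2-TZVP is the value at M06-2X/def2-TZVP less 1.9 kcal/mol, with a margin of 0.6 kcal/mol, that span's farthest reach from its median; what the margin covers is the shift's spread among the counted steps, not the error of either level. Applied to this step, the rule turns -33.4 kcal/mol into -35.3 kcal/mol (less 1.9 kcal/mol), where ωB97M-V/def2-TZVP gives -33.9 kcal/mol; the two values lie 1.4 kcal/mol apart, outside the margin.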